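What happens to the bonds in the step `C[Si](C)(C)[C:9]1=[CH:1]CCC[C@@H:8]1[N:5]=[N+:6]=[N-:2]>>C[Si](C)(C)[C:9]1=[CH:8]CCC[C@H:1]1[N:2]=[N+:6]=[N-:5]`, and how high is its barrier?

N2-C1 has to form and N5-C8 has to break. C8-C9 rises to a double bond and C9-C1 drops to a single bond. The step drawn here, read from left to right, is a [3,3]-sigmatropic shift of an allylic azide (Winstein rearrangement). The two sides of this step are mirror images of one molecule, which a drawing without stereo marks does not show: the step is degenerate.

The reactant has a six-membered ring. The trimethylsilyl group stands on C9, the ring carbon between C1 and C8, and the azide group stands on C8 through N5. N6 is the central nitrogen of that group and N2 is its end. So the silyl group sits on neither carbon that gains or loses a nitrogen.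

How long are the two carbon-nitrogen bonds at the transition state, and has one of them come further than the other? For the lengths, N2-C1 at the transition state, 2.20 Å, and N5-C8, 2.20 Å, are about the same. Charges are IAO charges and bond orders are Wiberg bond orders in the IAO basis, at B3LYP-D3(BJ)/def2-SVP. The optimised structure has an N2-C1 bond order of 0.30 at the transition state and an N5-C8 bond order of 0.30. Across the three carbons stand a C8-C9 bond order of 1.43 and a C9-C1 bond order of 1.43. The chain of three nitrogens shows an N6-N2 bond order of 1.91 and an N5-N6 bond order of 1.91.

How far has each carbon-nitrogen bond come? N5-C8 stands at 67% of its change in bond order, while N2-C1 stands at 32% of its change in bond order. Along the path N5-C8 changes before N2-C1. Where between reactant and product does this structure lie? On average the two forming and breaking bonds stand at 50% of their change in bond order at the transition state, and this is a central transition state. Does the change run in stages? Along the path the bonds change in one stage, with a synchronicity of 0.65 at the transition state.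

What charge does N2 carry on its way to C1? The calculation places -0.21 e on N2 at the reactant end of the path and -0.33 e on N2 at the transition state. The other end of the chain has -0.31 e on N5 at the reactant end of the path and -0.33 e on N5 at the transition state.

How high is the climb to this structure, and where does the step end? The level is ωB97M-V/def2-TZVP//B3LYP-D3(BJ)/def2-SVP in the gas phase and the energies are given in electronic energy, unless something else is named; a barrier is counted from the reactant at its lowest located minimum. The calculation gives a barrier of 27.0 kcal/mol in electronic energy above the reactant at its lowest located minimum at ωB97M-V/def2-TZVP//B3LYP-D3(BJ)/def2-SVP in the gas phase. The step ends with a reaction energy in electronic energy between the separate, relaxed molecules of the two sides at ωB97M-V/def2-TZVP//B3LYP-D3(BJ)/def2-SVP in the gas phase that comes to 0.0 kcal/mol.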